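Notes to self on the bromoalkyne plus aryl diazomethane cycloaddition. Start with what is drawn. The dipole is `COc1ccc([CH:5]=[N+:8]=[N-:1])cc1`: C5 carries one hydrogen and the anisyl ring, whose methoxy group sits para to C5. C5 is joined to N8, and N8 to the terminal N1. The formal plus charge is on N8, the formal minus on N1. The partner is `Br[C:7]#[CH:3]`: C7 bears the bromine, C3 bears only a hydrogen, and a triple bond joins them.

The three atoms of the dipole and the two alkyne carbons close a ring of five atoms, and the alkyne can line up in two ways. That is the fork. On the substituted carbon at nitrogen path C5-C3 forms and N1-C7 forms, giving `COc1ccc([C@@H:5]2[N:8]=[N:1][C:7](Br)=[CH:3]2)cc1`, with the bromine on the ring carbon next to N1. On the substituted carbon at carbon path C5-C7 forms and N1-C3 forms, giving `COc1ccc([C@@H:5]2[N:8]=[N:1][CH:3]=[C:7]2Br)cc1`, with the bromine on the ring carbon next to the one that holds the anisyl group. In both products the alkyne bond is drawn as a double bond and C5 has become a saturated ring carbon, attached to N8 by a single bond.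

What would one say before seeing any energy? The forecaster reasoned that the methoxy-bearing arene should push density onto the dipole, so that the dipole would react through its filled orbital. It thought that the weight of that orbital would lie on C5 and not on N1. For the alkyne, the forecaster argued that the empty orbital would have its greater weight on the hydrogen-bearing C3, with the bromine-bearing C7 expected to carry the lesser share. The forecaster inferred that the orbital match should join C5 to C3 and N1 to C7. Space was expected to point the same way: the forecaster pictured the bromine and the anisyl ring pressed against each other on the rival path, whereas it thought that bromine next to N1 would keep them apart. The forecaster expected that the substituted carbon at nitrogen path would have the lower barrier, with a clear gap.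

Convention for the energies, said once: what follows is electronic energy at ωB97M-V/def2-TZVP on geometries from B3LYP-D3(BJ)/def2-SVP in the gas phase wherever nothing else is named, with each barrier counted from the separated molecules. On the two barriers: the blind forecast that the substituted carbon at nitrogen path would have the lower barrier does not hold: the barrier in electronic energy above the separated molecules at ωB97M-V/def2-TZVP//B3LYP-D3(BJ)/def2-SVP in the gas phase on the substituted carbon at nitrogen path, 14.6 kcal/mol, and that on the substituted carbon at carbon path, 13.7 kcal/mol, are about the same.

For the gap itself, the barrier in electronic energy above the separated molecules at ωB97M-V/def2-TZVP//B3LYP-D3(BJ)/def2-SVP in the gas phase of the substituted carbon at carbon path and that of the substituted carbon at nitrogen path lie 0.9 kcal/mol apart, which counts as about the same. As a verdict on the fork, the substituted carbon at carbon path and the substituted carbon at nitrogen path lie too close to name a winner.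

Now the transition states. In both, the reacting atoms form a ring of five atoms. Convention for what comes next: charges are IAO charges and bond orders are Wiberg bond orders in the IAO basis, at B3LYP-D3(BJ)/def2-SVP. On position along the path, the transition state is early in both paths. Setting the two saddle points side by side, the two paths are about the same in the mean share of their change in bond order that the two forming bonds have made, the charge on C5, the charge on N1 and the synchronicity, all at the transition state.

That leaves the alkyne carbons as the place to look for a difference between the two orientations. The calculation finds C3 with a charge of -0.24 e at the transition state of the substituted carbon at nitrogen path and C7 with a charge of -0.21 e. The other saddle point has C7 with a charge of -0.19 e at the transition state of the substituted carbon at carbon path and C3 with a charge of -0.25 e.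

Product side next, worth noting for later: the reaction energy in electronic energy between the separate, relaxed molecules of the two sides at ωB97M-V/def2-TZVP//B3LYP-D3(BJ)/def2-SVP in the gas phase on the substituted carbon at nitrogen path, -58.4 kcal/mol, and that on the substituted carbon at carbon path, -58.6 kcal/mol, are about the same.

Last point, the barriers at the level of the geometries themselves: the barrier in electronic energy above the separated molecules at B3LYP-D3(BJ)/def2-SVP in the gas phase on the substituted carbon at carbon path, 10.1 kcal/mol, is lower than that on the substituted carbon at nitrogen path, 11.5 kcal/mol.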